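The forecaster's first thought on seeing `O=C1CC[N+:4](=[CH2:3])[N-:5]1.CC(=O)N[CH:8]=[CH2:9]>>CC(=O)N[C@@H:8]1[CH2:3][N:4]2CCC(=O)[N:5]2[CH2:9]1` was that the two new bonds should differ in length at the transition state. The step drawn here, read from left to right, is a 1,3-dipolar cycloaddition of an azomethine imine to an alkene. Partner A is `[CH2:3]=[N+:4]1CCC(=O)[N-:5]1`, which bears C3, N4 and N5, and partner B is `[CH2:9]=[CH:8]NC(C)=O`, which bears C8 and C9.

Reading the drawing for myself: the ring of partner A has five members. C3 is a methylene carbon double-bonded to N4, which carries the formal plus charge. N5 carries the formal minus charge and is bonded to the ring carbonyl carbon. In partner B, C8 bears the acetamido nitrogen and C9 is the terminal methylene carbon. Two bonds form, C3-C8 and N5-C9. C3-N4 drops to a single bond, and so does C8-C9.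

Now the forecaster's chain of thought, kept short. The forecaster reasoned that N5 was the nucleophilic end of the dipole. It reasoned too that C9 was the unencumbered carbon of the alkene. The N5-C9 contact should therefore be the shorter of the two. The forecaster argued that the acetamido group on C8 would hold back C3-C8 and keep that distance longer. For the barrier, the forecaster judged that the ring would keep the dipole preorganized. Partner B would have to pyramidalize at both carbons. The forecaster thought that the acetamido nitrogen would help positive character at C8 only weakly. From these costs it inferred a figure for the barrier above the complex, and a length for each forming bond. The forecaster pictured a central transition state.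

On to the calculation, geometry before energy. The path has a single stage. The optimised saddle point has C3-C8 measuring 2.12 Å at the transition state. The forecast of 2.45 Å for C3-C8 is 0.33 Å longer than the calculated value. The second contact in that structure is N5-C9 measuring 2.17 Å. The forecast of 2.12 Å for N5-C9 is 0.05 Å shorter than the calculated value and counts as a hit. For scale, the finished ring carries C3-C8 measuring 1.54 Å at the product end of the path and N5-C9 measuring 1.45 Å.

Next question: how far have the bonds come at the saddle point? A note on terms for later, by bond order is meant the Wiberg bond order in the IAO basis, by charge the IAO charge, at B3LYP-D3(BJ)/def2-SVP. The new bonds show C3-C8 with a bond order of 0.42 at the transition state and N5-C9 with a bond order of 0.35. The bonds drawn double on the left show C3-N4 with a bond order of 1.34 and C8-C9 with a bond order of 1.46. Then the progress of each new bond: C3-C8 has made 43% of its change in bond order, and N5-C9 has made 36% of its change in bond order. On average the two forming bonds stand at 40% of their change in bond order. The blind forecast that the transition state would be central does not hold: this is an early transition state.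

Time for energies. Here the level is ωB97M-V/def2-TZVP//B3LYP-D3(BJ)/def2-SVP in the gas phase, energies are told in enthalpy and a barrier is measured from the complex of the two partners, save where something else is named. Orbitals are worth a line here, since the two partners face each other across two possible gaps. Partner A has the HOMO of partner A at -6.2 eV at B3LYP-D3(BJ)/def2-SVP and the LUMO of partner A at -1.7 eV at B3LYP-D3(BJ)/def2-SVP. Partner B has the HOMO of partner B at -6.3 eV at B3LYP-D3(BJ)/def2-SVP and the LUMO of partner B at -0.3 eV at B3LYP-D3(BJ)/def2-SVP. The gap from the HOMO of partner A to the LUMO of partner B at B3LYP-D3(BJ)/def2-SVP, 5.9 eV, is larger than the gap from the HOMO of partner B to the LUMO of partner A at B3LYP-D3(BJ)/def2-SVP, 4.6 eV.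

Bending both partners into the saddle-point geometry has a price, and their contact pays some of it back. The 15.4 kcal/mol of electronic energy to distort partner A, the 12.2 kcal/mol of electronic energy to distort partner B and the electronic interaction energy of -20.0 kcal/mol between them add up to the barrier of 7.6 kcal/mol in electronic energy above the separated molecules at B3LYP-D3(BJ)/def2-SVP in the gas phase. Over the whole step, the calculation has a reaction energy of -31.8 kcal/mol in enthalpy between the minima at the two ends of the path at ωB97M-V/def2-TZVP//B3LYP-D3(BJ)/def2-SVP in the gas phase. Last item in these notes, the climb from the complex: the step has a barrier that comes to 19.6 kcal/mol in enthalpy above the complex of the two partners at ωB97M-V/def2-TZVP//B3LYP-D3(BJ)/def2-SVP in the gas phase. The blind forecast of 19.5 kcal/mol for the barrier in enthalpy above the complex of the two partners at ωB97M-V/def2-TZVP//B3LYP-D3(BJ)/def2-SVP in the gas phase lies 0.1 kcal/mol under the calculated value and counts as a hit.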